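At the reactant end of the path, where no bond has started to change, the step is drawn as `C[C:10]1=[C:1](C=O)[C@@:8]2(C(F)(F)F)[C:3](=O)[O:9][C@@H:6]1[CH:4]=[CH:11]2>>O=[C:3]=[O:9].C[c:10]1[cH:6][cH:4][cH:11][c:8](C(F)(F)F)[c:1]1C=O`. As drawn, from left to right, this step is a retro-Diels-Alder loss of carbon dioxide from the bicyclic adduct of a 2-pyrone and an alkyne.

The reactant `C[C:10]1=[C:1](C=O)[C@:8]2(C(F)(F)F)[CH:11]=[CH:4][C@H:6]1[O:9][C:3]2=O` is a bicycle with two bridgehead carbons, C8 and C6. Three bridges of two atoms each link them, and any two bridges make up a six-membered ring with the bridgeheads. One bridge runs through C1 and C10, which share a carbon-carbon double bond. A second runs through C11 and C4, which share another such double bond. The third is the lactone bridge of C3 and O9: C3 carries a carbonyl oxygen and is bonded to C8, and O9 is bonded to C3 and C6.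

The atoms at the reacting centres carry different groups. C8 is a quaternary carbon, bonded to C1, C11, C3 and a trifluoromethyl group. C6 carries a hydrogen beside its bonds to O9, C4 and C10. C1, the neighbour of C8 in the first bridge, bears a formyl group. C10, the neighbour of C6 in that bridge, bears a methyl group. C4 and C11 carry one hydrogen each.

Two bonds break in this step, C8-C3 and C6-O9, and no new bond forms as drawn. Both are single bonds that tie the lactone bridge to a bridgehead. Once both are gone, C3 and O9 leave with the carbonyl oxygen as `O=[C:3]=[O:9]`, and O9-C3 rises to a double bond. The six carbons C8, C1, C10, C6, C4 and C11 stay behind as the ring of `C[c:10]1[cH:6][cH:4][cH:11][c:8](C(F)(F)F)[c:1]1C=O`, a benzene ring. C8-C11, C8-C1, C4-C6 and C6-C10, drawn single in the reactant, gain double-bond character in that ring. C11-C4 and C1-C10, drawn double in the reactant, become ring bonds of the same benzene ring. In the product, C1 and its formyl group stand between C8 with the trifluoromethyl group and C10 with the methyl group, and C6, C4 and C11 each keep one hydrogen.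

Where on the path between these two structures does the saddle point lie, and how far have C8-C3 and C6-O9 come there?

How far a bond has come means the share that it has made of its change in Wiberg bond order between the path's two ends; energies are electronic, at B3LYP-D3(BJ)/def2-SVP, in the gas phase, counted from the minimum at the reactant end of the path. The step has a barrier of 17.2 kcal/mol and a reaction energy of -51.6 kcal/mol. At the saddle point C8-C3 measures 1.81 Å (bond order 0.59) and C6-O9 measures 1.91 Å (bond order 0.44). On the mean the two breaking bonds have come 42% of their way at the saddle point; the 372 steps of its class computed alike show a median of 39%, eight of ten between 36% and 41%: this step lies at the upper edge of that span, within a point of its end. Cut in two at their median reaction energy, -53.4 kcal/mol, these steps stand so: the more downhill half has its saddle points at a median of 39%, the other half at 39%: within a point of each other: in this class the two halves do not part; this step is of the less downhill half. Over 167 classes computed alike the classes' saddle points lie at a median of 26% in the most downhill third of the classes, by their median reaction energies (-107.9 kcal/mol to -35.0 kcal/mol), of 39% in the middle third and of 51% in the third at the uphill end (-7.8 kcal/mol to +38.4 kcal/mol); this step's class, at -53.4 kcal/mol, stands in the first third; for related steps textbooks know this direction, the more downhill the earlier the saddle point, as the Hammond postulate. Over the steps of this step's class the bond in C8-C3's place is the further along at the saddle point in 0 of every 100, the one in C6-O9's place in 83; in 17 the two are level or no call can be made; in this step C6-O9 is the further along. Eight of ten or more of the steps of this step's class keep within 3 points of its median; allow for as much on a next step of the class.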